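Start with the bonds you have to make: in `C/[N+:9]([O-:6])=[CH:2]/c1ccccc1Cl.C[C:8](C)=[S:4]>>C[N:9]1[O:6][C:8](C)(C)[S:4][C@@H:2]1c1ccccc1Cl`, C2-S4 forms and O6-C8 forms. Going by the drawing, nothing breaks outright. C2-N9 drops to a single bond, and S4-C8 drops to a single bond. The step drawn here, read from left to right, is a 1,3-dipolar cycloaddition of a nitrone to a thiocarbonyl group.

Now read the two partners one at a time, with the labels in front of you. One of them is `C/[N+:9]([O-:6])=[CH:2]/c1ccccc1Cl`. N9 carries a methyl group and a formal positive charge, and it is joined to O6, which carries the formal negative charge. C2 is the carbon double-bonded to N9. It holds one hydrogen and a benzene ring, and that ring has a chlorine right next to the point of attachment. The other partner is `C[C:8](C)=[S:4]`, where C8 carries two methyl groups and is double-bonded to S4.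

Follow the labels across the arrow and you see which ends meet: O6 goes to C8, and S4 goes to C2. The product `C[N:9]1[O:6][C:8](C)(C)[S:4][C@@H:2]1c1ccccc1Cl` holds a ring of five atoms. Walk round it by the labels: N9 to O6, O6 to C8, C8 to S4, S4 to C2, and C2 back to N9. C2 keeps its hydrogen and its benzene ring, C8 keeps both methyl groups, and N9 keeps its methyl group. The formal charges are gone from the drawing.

You need two notes, and then you can walk the path. Throughout, energies are given in electronic energy at B3LYP-D3(BJ)/def2-SVP in the gas phase and a barrier is counted from the complex of the two partners, unless something else is named. Also, bond orders are Wiberg bond orders in the IAO basis. The path runs in one stage.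

Now take the atom pairs C2 with S4 and O6 with C8, and keep your eye on them as you go. What distances do they show on the climb? Once 25% of the stretch of the path in which the bonds change lies behind, the electronic energy at B3LYP-D3(BJ)/def2-SVP in the gas phase has come to 4.3 kcal/mol above the complex of the two partners; C2-S4 measures 2.78 Å (bond order 0.11), O6-C8 measures 2.32 Å (0.16). Where does the transition state lie? The transition state comes at 51% of the stretch of the path in which the bonds change. And how far have the two forming bonds got there, in bond order? The two forming bonds have made 38% of their change in bond order at the transition state, on average: by that measure (under 40% early, over 60% late) it is early; where it lies on the way, in per cent of the stretch, is another measure. How high is that saddle point? The climb carries a barrier that comes to 6.8 kcal/mol in electronic energy above the complex of the two partners at B3LYP-D3(BJ)/def2-SVP in the gas phase. Right beside it stands a barrier that comes to 7.9 kcal/mol in electronic energy above the complex of the two partners at ωB97M-V/def2-TZVP//B3LYP-D3(BJ)/def2-SVP in the gas phase. What do C2-S4 and O6-C8 look like at that point? Once 51% of the stretch of the path in which the bonds change lies behind, the electronic energy at B3LYP-D3(BJ)/def2-SVP in the gas phase has come to 6.8 kcal/mol above the complex of the two partners; C2-S4 measures 2.54 Å (bond order 0.30), O6-C8 measures 1.97 Å (0.41). From the point at 51% of that stretch the energy has 18.5 kcal/mol yet to fall to the minimum at the product end of the path. The step carries a -11.7 kcal/mol reaction energy in electronic energy between the minima at the two ends of the path at B3LYP-D3(BJ)/def2-SVP in the gas phase.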